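Take `O=C(c1c(O)c[c:1](O)[c:4](-[c:8]2[n:2]3[cH:6]c(Br)ccc3n[n:7]2)[cH:5]1)N1CCc2ccccc2C1`, molecule A, and put your finger on the benzene ring at its far end. That ring is fused to a six-membered ring holding one nitrogen, and that nitrogen carries a carbonyl group, making an amide. Step across the carbonyl carbon and you land on a benzene ring with two hydroxy groups. Walk around that ring to C4, and there you meet the bond to C8, which belongs to a five-membered ring of three nitrogens fused to a six-membered ring bearing bromine.

Now take `C[C@@H]1CC(=[O:17])[c:12]2c(c[o:14][c:18]2-[c:16]2[c:10]([OH:15])ccc[c:13]2[OH:9])[C@@H]1O`, molecule B, and start at its methyl group. The methyl sits on a six-membered carbon ring that also bears a hydroxy group and the ketone oxygen O17. That ring is fused at C12 to a five-membered ring containing O14, and from there C18 reaches out to C16 of a benzene ring.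

The step, each time, is the passage of two linked aromatic rings through a common plane. What is alike at the moving part? In both drawings the axis joins a five-membered ring to a benzene ring, and each end of it is an aromatic carbon. The origin of both energies and geometries is OrbMol v2 (a neural network potential). What differs there? Next to the axis of molecule A, N7 is bare, N2 belongs to a fused ring, C5 bears a hydrogen and C1 bears a hydroxy group. Next to the axis of molecule B, O14 is bare, C12 belongs to a fused ring, C10 bears a hydroxy group and C13 bears a hydroxy group. Keep those neighbours in view as you follow each turn.

Gas-phase electronic energy is meant, counted from the starting form. The path of the first drawing runs over a saddle point 2.0 kcal/mol above the start for molecule A. One starting conformer of each molecule was followed. Which atoms meet on the way over? At the top of the barrier N2 of molecule A faces C5 and N7 faces C1. On the edge where N2 of molecule A faces C5, the closest contact at the top of the barrier is H6···H5 at 1.76 Å. How far do the rings come into line? At the top of the barrier the angle between the two ring planes of molecule A comes to 1°; it is about 30° in the starting form and about 30° in the final form. How do the two ends of the path compare? End minus start of molecule A is 0.6 kcal/mol, too little to call one the lower. Before you move on, note where these values come from. The potential approximates ωB97M-V in def2-TZVPD.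

Now go back to the second drawing and follow the same kind of turn, where the path crosses an 8.5 kcal/mol barrier for molecule B. Which atoms pair up here? In the flat form of molecule B C12 lines up with C10, and O14 with C13. Look at the two edges in turn. At the top of the barrier, where C12 of molecule B meets C10, O17···H15 is down to 1.53 Å. Where O14 of molecule B passes C13, O14···H9 closes to 1.68 Å at the top of the barrier. And the ring planes? In the starting form the angle between the two ring planes of molecule B is about 45°, at the top of the barrier 7°, in the final form about 45°. The dihedral angle C12-C18-C16-C13 of molecule B is 170° at the top of the barrier. C18-C16 of molecule B moves from 1.46 Å through 1.48 Å at the top of the barrier to 1.46 Å. Do the hydroxy groups stay still? C13-O9 of molecule B turns as well on the way, and a turn about C10-O15 of molecule B comes with the motion. Each molecule has one computed saddle point here, and more may exist. The end minus the start of molecule B comes to 0.3 kcal/mol, and the two count as level.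

How do the two barriers compare? Molecule A passes over a barrier 6.5 kcal/mol lower than that of molecule B. Look back to where your walks began, at the fused benzene ring of molecule A and the methyl group of molecule B. These molecules differ in more than the groups next to the axis.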